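Student: In this molecule, how does the hydroxyl oxygen get from the methylene carbon over to the imidate carbon, and how high is the hill on the way?

Tutor: Let us begin with what is drawn. The reactant is `[H]/N=[C:5](\C)[O:1][CH2:7][OH:9]`. C5 carries a methyl group, a double bond to a nitrogen that bears one hydrogen, and the ether oxygen O1. O1 is joined to the methylene carbon C7, and C7 carries the hydroxyl oxygen O9. The products are `[O:1]=[CH2:7]` and `[H]/N=[C:5](\C)[OH:9]`. Comparing the two sides tells us what must happen. C5-O9 forms. C5-O1 breaks. C7-O9 breaks. C7-O1 rises to a double bond. The reacting atoms C5, O1, C7 and O9 form a ring of four atoms at the transition state.

A forecaster who saw only these structures worked as follows. The forecaster reasoned that C5 should be the site an incoming oxygen would add to, since it bears the double bond to nitrogen and an oxygen. It therefore expected C5-O9 to change before C7-O9. The forecaster pictured the path as an addition stage and then a fragmentation stage, so it expected two stages. The forecaster thought a neutral shift through four centres without any surrounding medium should cost a good deal of energy, though it expected the cost to stay below the worst cases of this kind. The forecaster judged the fragmentation to be close to balanced in energy, so it expected a central transition state.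

Now we walk the path. Two conventions come before anything else: the level is B3LYP-D3(BJ)/def2-SVP in the gas phase and the energies are given in electronic energy, unless something else is named; a barrier is counted from the minimum at the reactant end of the path. Also, the bond orders are of Wiberg's kind, in the IAO basis.

Look at the ring where O9 has come within reach of C5 while it still sits on C7: 24% into the stretch of the path in which the bonds change, the electronic energy at B3LYP-D3(BJ)/def2-SVP in the gas phase stands at 44.3 kcal/mol above the minimum at the reactant end of the path; C5-O9 is 1.92 Å long (bond order 0.23), C5-O1 is 1.66 Å long (0.71), C7-O9 is 1.45 Å long (0.91).

How high does the energy go beyond that point? The top of the path gives a barrier of 59.4 kcal/mol in electronic energy above the minimum at the reactant end of the path at B3LYP-D3(BJ)/def2-SVP in the gas phase. A second treatment of the same geometries gives a barrier of 59.5 kcal/mol in electronic energy above the minimum at the reactant end of the path at ωB97M-V/def2-TZVP//B3LYP-D3(BJ)/def2-SVP in the gas phase. On the height, the blind forecast of 38.0 kcal/mol for the barrier in electronic energy above the minimum at the reactant end of the path at B3LYP-D3(BJ)/def2-SVP in the gas phase came out 21.4 kcal/mol too low.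

Where on the path does that top lie? In the calculation, the transition state comes at 46% of the stretch of the path in which the bonds change. The blind forecast that the transition state would be central holds: judged by how far the bond changes have come, the transition state is central.

What about the three bonds at that place? One comparison can be made: at the transition state, C7-O9 is less advanced than C5-O1. Each bond also has its own midpoint along the path: C5-O9 is half changed at 44% of the stretch of the path in which the bonds change, C5-O1 is half changed at 38% of that stretch, and C7-O9 is half changed at 59% of that stretch. Turning to the sequence of the two bonds to O9: the blind forecast that C5-O9 would change before C7-O9 along the path has the numbers leaning in its favour: they put C5-O9 ahead, though not by enough on every measure for a firm call.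

Next, look beyond the top, where O1 and C7 are parting from the rest as formaldehyde: 75% into the stretch of the path in which the bonds change, the electronic energy at B3LYP-D3(BJ)/def2-SVP in the gas phase stands at 38.6 kcal/mol above the minimum at the reactant end of the path; C5-O9 is 1.46 Å long (bond order 0.89), C5-O1 is 2.13 Å long (0.07), C7-O9 is 1.86 Å long (0.28).

That leaves the overall form of the path. The blind forecast that the path would run in two stages does not hold: the path runs in one stage.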